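The forecaster saw the drawn structures, the list of bonds that change, the level and the medium; it saw no number of the calculation. The step as drawn is `CS[C@H]1C[C@H:8]2[N:7]=[N:6][C@:2]1(C)[N:4]=[N:5]2>>CS[C@H]1C[CH:8]=[N:7][N:6]=[C:2]1C.[N:5]#[N:4]`. The step drawn here, read from left to right, is a retro-Diels-Alder loss of dinitrogen from the bicyclic adduct of an azine and an alkene. The starting bicyclic molecule has two bridgeheads, C2 and C8. C2 carries a methyl group and C8 a hydrogen. Three bridges of two atoms each join them: N4 and N5 linked by a double bond, N6 and N7 linked by a double bond, and a saturated pair of carbons, one of which bears the methylthio group and stands next to C2. Each bridgehead is bonded to one nitrogen of each nitrogen bridge: C2 to N4 and N6, C8 to N5 and N7. No formal charge appears in the drawn structures. C2-N4 and N5-C8 break, and N4-N5 rises to a triple bond as dinitrogen leaves. C2-N6 and C8-N7 rise to double bonds, and N7-N6 drops to a single bond. What remains is one ring holding C2, N6, N7, C8 and the two saturated carbons. The methylthio group stays on its carbon as drawn.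

The forecaster reasoned that this loss of dinitrogen should run strongly downhill, because the products gain a very strong nitrogen-nitrogen triple bond and a conjugated chain of double bonds. It reasoned that the two carbon-nitrogen bonds next to an azo group should be weak. With that much driving force, the transition state was expected to come early. The forecaster inferred the height of the barrier from that early position and that driving force. The forecaster reasoned that the tertiary C2 should tolerate partial positive or radical-like character better than C8 with its hydrogen. The longer of the two breaking bonds should therefore be C2-N4. Both bonds should stretch only moderately in an early transition state. The forecaster judged a definite length for each bond on that reasoning.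

The calculation now takes over, and what follows is enthalpy at ωB97M-V/def2-TZVP on geometries from B3LYP-D3(BJ)/def2-SVP in the gas phase wherever nothing else is named, with each barrier counted from the minimum at the reactant end of the path. The two ends of the path come first, and between them the calculation places a reaction energy of -39.9 kcal/mol in enthalpy between the minima at the two ends of the path at ωB97M-V/def2-TZVP//B3LYP-D3(BJ)/def2-SVP in the gas phase. The surroundings of the molecule are one thing to settle about the barrier. Going from the gas phase to the SMD (solvation model based on density) continuum model of acetonitrile at B3LYP-D3(BJ)/def2-SVP, in electronic energy, moves the barrier, counted from the reactant at its lowest located minimum, by 0.6 kcal/mol, which counts as about the same. Going from the gas phase to the SMD (solvation model based on density) continuum model of toluene at B3LYP-D3(BJ)/def2-SVP, in electronic energy, moves the barrier, counted from the reactant at its lowest located minimum, by 0.4 kcal/mol, which counts as about the same. The height of the barrier is the next question. Keeping the structures of the saddle point and of the minima on both sides as B3LYP-D3(BJ)/def2-SVP gave them, the barrier in enthalpy above the minimum at the reactant end of the path in the gas phase is 6.9 kcal/mol at B3LYP-D3(BJ)/def2-SVP, 6.7 kcal/mol at B3LYP/6-31G(d), 9.5 kcal/mol at PBE0-D3(BJ)/def2-TZVP, 10.2 kcal/mol at ωB97X-D/def2-TZVP and 9.9 kcal/mol at ωB97M-V/def2-TZVP. The blind forecast of 15.0 kcal/mol for the barrier in enthalpy above the minimum at the reactant end of the path at ωB97M-V/def2-TZVP//B3LYP-D3(BJ)/def2-SVP in the gas phase came out 5.1 kcal/mol too high.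

Next come the two bonds that tie the leaving nitrogens to the bridgeheads. At the methyl-bearing bridgehead, the optimised structures have a C2-N4 distance of 1.49 Å at the reactant end of the path and a C2-N4 distance of 1.83 Å at the transition state. The forecast of 2.00 Å for C2-N4 came out 0.17 Å too long. At the other bridgehead, the calculation has an N5-C8 distance of 1.48 Å at the reactant end of the path and an N5-C8 distance of 1.78 Å at the transition state. The forecast of 1.93 Å for N5-C8 came out 0.15 Å too long, which counts as a hit. C2-N4 at the transition state, 1.83 Å, is longer than N5-C8, 1.78 Å.

For the electronic side of these changes, the bond orders are of Wiberg's kind, in the IAO basis and the charges are IAO charges, at B3LYP-D3(BJ)/def2-SVP. The bond order of C2-N4 at the transition state, 0.54, and that of N5-C8, 0.59, are about the same. Four further bonds change in order along the same path. The two that join carbon to nitrogen in the ring show a bond order of 1.25 for C2-N6 at the transition state and a bond order of 1.26 for C8-N7. The two between nitrogens show a bond order of 2.33 for N4-N5 and a bond order of 1.55 for N7-N6. The course of the path is the next matter. Along the path the bonds change in one stage. Along the path C2-N4 and N5-C8 change together. The calculation also assigns a synchronicity of 0.96 at the transition state. How far the breaking bonds have come is the last question. C2-N4 has covered 43% of the way to its product bond order at the transition state. N5-C8 has covered 39% of the way to its product bond order. On average the two breaking bonds stand at 41% of their change in bond order. The blind forecast that the transition state would be early does not hold: this is a central transition state.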